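The eye of a forecaster would settle at once on the sulfur and on the carbon that carries the chlorine. The step on the page is `C[S:6]Cc1cccc(F)c1.C[CH2:3][Cl:1]>>C[S@+:6](Cc1cccc(F)c1)[CH2:3]C.[Cl-:1]`. S6 carries a methyl group and a benzyl group whose ring bears a fluorine. C3 is the methylene carbon of an ethyl chain and carries Cl1. S6-C3 forms and C3-Cl1 breaks, which leaves a positive sulfur and a chloride ion. The step drawn here, read from left to right, is a bimolecular alkylation of a sulfide by an alkyl halide to a sulfonium salt. Partner A is `C[S:6]Cc1cccc(F)c1`, which bears S6, and partner B is `C[CH2:3][Cl:1]`, which bears Cl1 and C3.

The forecaster reasoned that the sulfur would come in on C3 from the side opposite the chlorine. It thought the sulfur a soft, polarizable attacker and the chloride an unactivated primary electrophile. The forecaster argued that the carbon-chlorine bond would have to stretch for the new sulfur-carbon bond to gain strength. The fluorine on the ring was thought to pull a little electron density away from S6, which would raise the barrier slightly. The methyl group next to C3 should hinder the approach a little. The forecaster judged chloride a reasonable leaving group, and it expected the polar medium to ease the climb by stabilising the developing charges. The forecaster concluded that the barrier would be an ordinary one for a neutral sulfide and a primary chloride in a polar medium. It pictured the two partial bonds at the transition state as stretched by similar fractions, and it concluded that the transition state would be central.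

Now to the computed path. The path has a single stage, and its saddle point has a single imaginary frequency of 378i cm-1. What does the chlorine end look like up there? The optimised structures have C3-Cl1 at 1.84 Å at the reactant end of the path and C3-Cl1 at 2.46 Å at the transition state. For that stretched bond, the forecast of 2.40 Å for C3-Cl1 is 0.06 Å shorter than the calculated value and counts as a hit.

And the sulfur end? The saddle point has S6-C3 at 2.50 Å, on the way to S6-C3 at 1.83 Å at the product end of the path. The blind forecast of 2.50 Å for S6-C3 at the transition state is exactly the calculated value and counts as a hit. The line of attack comes out with an angle S6-C3-Cl1 of 159° at the transition state. In the motion across the saddle, S6-C3 makes up 51% of the stretching of the two forming and breaking bonds in the imaginary mode, and C3-Cl1 makes up 49% of the stretching of the two forming and breaking bonds in the imaginary mode.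

Lengths are one measure, and a chemist also wants to know how far the bonding has come. Here the charges are IAO charges and the bond orders are of Wiberg's kind, in the IAO basis. The saddle point carries a bond order of 0.39 for S6-C3 at the transition state and a bond order of 0.39 for C3-Cl1. S6-C3 stands at 41% of its change in bond order, and C3-Cl1 stands at 60% of its change in bond order. The two forming and breaking bonds have made 50% of their change in bond order on average. On the shape of the saddle point, the blind forecast that the transition state would be central holds: the transition state is central.

What moves between the two molecules on the way up? Partner A has given up 0.31 e of charge at the transition state, and partner B has taken up 0.31 e of charge at the transition state.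

Energies come next. Barriers are counted from the separated molecules; unless something else is named they are given in electronic energy, in a conductor-like polarizable continuum model of acetonitrile, at B3LYP-D3(BJ)/ma-def2-SVP (with p functions on hydrogen); the geometries were optimised in that medium too. The orbitals of the partners frame that charge flow. Partner A brings the HOMO of partner A at -6.3 eV and the LUMO of partner A at -1.0 eV. Partner B brings the HOMO of partner B at -8.3 eV and the LUMO of partner B at 0.1 eV. The gap from the HOMO of partner B to the LUMO of partner A, 7.3 eV, is larger than the gap from the HOMO of partner A to the LUMO of partner B, 6.4 eV.

That leaves the question a chemist asks of any step: what does it cost? The two ends of the step stand apart by a reaction energy of -7.3 kcal/mol in electronic energy between the separate, relaxed molecules of the two sides at B3LYP-D3(BJ)/ma-def2-SVP (with p functions on hydrogen) in a conductor-like polarizable continuum model of acetonitrile. The bill for the climb has three items. Partner A enters it with an electronic distortion energy of partner A of 0.5 kcal/mol at B3LYP-D3(BJ)/ma-def2-SVP (with p functions on hydrogen) in a conductor-like polarizable continuum model of acetonitrile. Partner B enters it with an electronic distortion energy of partner B of 25.7 kcal/mol at B3LYP-D3(BJ)/ma-def2-SVP (with p functions on hydrogen) in a conductor-like polarizable continuum model of acetonitrile. The third item is an electronic interaction energy of -12.9 kcal/mol between the two distorted partners at the transition state at B3LYP-D3(BJ)/ma-def2-SVP (with p functions on hydrogen) in a conductor-like polarizable continuum model of acetonitrile. The climb comes out as a barrier in electronic energy above the separated molecules at B3LYP-D3(BJ)/ma-def2-SVP (with p functions on hydrogen) in a conductor-like polarizable continuum model of acetonitrile that comes to 13.3 kcal/mol. The blind forecast of 25.0 kcal/mol for the barrier in electronic energy above the separated molecules at B3LYP-D3(BJ)/ma-def2-SVP (with p functions on hydrogen) in a conductor-like polarizable continuum model of acetonitrile lies 11.7 kcal/mol over the calculated value. With the geometries unchanged, a better level, ωB97M-V/def2-TZVP, gives this step a barrier of 22.5 kcal/mol and a reaction energy of 0.0 kcal/mol.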